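In `CC(C)(C)[C:9](C)(C)[c:5]1[n:8][o:6][c:2](=O)[o:3]1>>CC(C)(C)[C:9](C)(C)[N:8]=[C:5]=[O:3].O=[C:2]=[O:6]`, ring carbon C5 of the reactant carries C9, and C9 bears two methyl groups and a tert-butyl group. As drawn, from left to right, this step is a loss of carbon dioxide from a dioxazolone to an isocyanate (the Lossen type). The ring of the reactant has five atoms: two carbons, two oxygens and one nitrogen. Going round it from C5, the atoms are N8, O6, C2 and O3, and C2 carries a carbonyl oxygen outside the ring. N8 bears no substituent, and C5 is its ring neighbour as well as the atom that holds C9. The product side holds two separate molecules. One is the isocyanate, in which C9 stands on N8 and the chain runs N8, C5, O3. The other is carbon dioxide, built from C2, O6 and the carbonyl oxygen. The new bond is C9-N8: C9 passes from C5 to N8, the atom next to C5 in the ring. Three bonds of the reactant are gone: C9-C5, N8-O6 and C2-O3. In the isocyanate, C5-O3 rises to a double bond, with C5 now bonded to N8 and O3 alone. In carbon dioxide, O6-C2 rises to a double bond. The energies are electronic, in the gas phase; each reaction energy is taken between the separate, relaxed molecules of the two sides; both levels are run on one set of geometries, from B3LYP-D3(BJ)/def2-SVP. This step's reaction energy reads -42.4 kcal/mol at B3LYP-D3(BJ)/def2-SVP and -47.2 kcal/mol at B3LYP-D3(BJ)/def2-TZVP; that is a shift of -4.8 kcal/mol. Within the class, over 256 counted steps, the shift has a median of -3.9 kcal/mol, eight of ten from -4.5 kcal/mol to -3.5 kcal/mol; this step, one of those counted, lies under that span. As to a further step of the class, take 3.9 kcal/mol off its reaction energy at B3LYP-D3(BJ)/def2-SVP to estimate the one at B3LYP-D3(BJ)/def2-TZVP; 0.6 kcal/mol is the margin, that span's farthest reach from its median; such a margin covers the move from one level to the other and says nothing of the error left at the second. Worked on this step, -42.4 kcal/mol less 3.9 kcal/mol makes -46.3 kcal/mol; the value computed at B3LYP-D3(BJ)/def2-TZVP is -47.2 kcal/mol, a gap of 0.9 kcal/mol, outside the margin.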